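`CCOC(=O)[C:6](/[CH:4]=[CH:1]\[CH:7]=[CH:9]\C)=[C:8]=O`

Which of the bonds among C1, C4, C6, C7, C8 and C9 have to be made, and which broken, in `CCOC(=O)[C:6](/[CH:4]=[CH:1]\[CH:7]=[CH:9]\C)=[C:8]=O>>CCOC(=O)[C:6]1=[CH:4][CH:1]=[CH:7][C@@H:9](C)[C:8]1=O`?

As drawn, from left to right, this step is a six-electron ring closure of a dienylketene to a cyclohexa-2,4-dienone.

What is the molecule on the left? It is an open-chain ketene. C6 bears the ethyl ester group and is doubly bonded to C8, and C8 carries the ketene oxygen. From C6 the chain passes along C4, C1 and C7 to C9, which bears a methyl group and one hydrogen.

What is the molecule on the right? It is a single carbon ring of six atoms, with an ethyl ester group and a methyl group on it as substituents. C8 is its ketone carbon, bonded to both C6 and C9.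

Which bond is new? C8-C9 forms, and it closes the ring.

Which bonds are gone? None of the links between these atoms breaks outright, and the changes lie in their orders. C8-C6 drops to a single bond. C4-C1 drops to a single bond. C7-C9 drops to a single bond. C6-C4 rises to a double bond. C1-C7 rises to a double bond.

What does C9 carry on the right? Its four neighbours are hydrogen, the methyl group, C7 and C8, and the product is drawn as one stereoisomer.

One set of geometries, optimised at B3LYP-D3(BJ)/def2-SVP, serves both levels; each reaction energy is taken between the reactant and the product, each at its lowest located minimum; all energies are electronic energies in the gas phase. From B3LYP-D3(BJ)/def2-SVP to B3LYP-D3(BJ)/def2-TZVP this step's reaction energy goes from -17.6 kcal/mol to -14.6 kcal/mol; that is a shift of +3.0 kcal/mol. For this class (127 counted steps), the median shift is +3.3 kcal/mol, with eight of ten between +2.5 kcal/mol and +4.2 kcal/mol; this step, one of those counted, lies inside that span. On a further step of the class, the reaction energy at B3LYP-D3(BJ)/def2-TZVP is estimated as the one at B3LYP-D3(BJ)/def2-SVP plus 3.3 kcal/mol, usually to within 0.9 kcal/mol (how far the span above reaches from its median); such a margin covers the move from one level to the other and says nothing of the error left at the second. Applied to this step, the rule turns -17.6 kcal/mol into -14.3 kcal/mol (plus 3.3 kcal/mol); the calculation at B3LYP-D3(BJ)/def2-TZVP has -14.6 kcal/mol, a gap of 0.3 kcal/mol, inside the margin.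

How often such an estimate holds was counted on some computed cases of the class; for further cases it may hold less often.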